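I start from what has to change in `C[C@H:1]1[CH:9]=[C:3](c2ccncc2)[CH2:4][S:2]1(=O)=O>>C/[CH:1]=[CH:9]/[C:3](c1ccncc1)=[CH2:4].O=[S:2]=O`. C1-S2 breaks. C4-S2 breaks. C1-C9 rises to a double bond, C3-C4 rises to a double bond, and C9-C3 drops to a single bond. Now I read the structures. The ring has five atoms: S2, C1, C9, C3 and C4. S2 carries two oxygens. C1 carries a methyl group and one hydrogen. C3 carries a pyridine ring, and C4 is a methylene. I commit to that reading. The step drawn here, read from left to right, is a cheletropic loss of sulfur dioxide from a 3-sulfolene to a diene. Sulfur leaves with both its oxygens, and the four carbons C1, C9, C3 and C4 stay in one chain.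

Now I need a level to stand on. The saddle point and the minima on both sides were optimised at B3LYP-D3(BJ)/def2-SVP. Two other levels, B3LYP/6-31G(d) and ωB97X-D/def2-SVP, enter as single points on those optimised structures. My questions are plain. What does each of the other levels do to the barrier? How high is the barrier at each level? And what becomes of the reaction energy? What follows is electronic energy at B3LYP-D3(BJ)/def2-SVP in the gas phase wherever nothing else is named, with each barrier counted from the reactant at its lowest located minimum. I take the shifts one at a time, starting with the level that keeps the name of the same functional family. Set against B3LYP-D3(BJ)/def2-SVP, B3LYP/6-31G(d)//B3LYP-D3(BJ)/def2-SVP raises the barrier, counted from the reactant at its lowest located minimum, by 1.6 kcal/mol, both in electronic energy in the gas phase (this shift includes the effect of dropping the dispersion correction). Now I turn to the other functional, with the basis set of the geometry's own level. Set against B3LYP-D3(BJ)/def2-SVP, ωB97X-D/def2-SVP//B3LYP-D3(BJ)/def2-SVP raises the barrier, counted from the reactant at its lowest located minimum, by 8.4 kcal/mol, both in electronic energy in the gas phase. I move on to the barriers themselves, with the geometry's own level in front and the other two in the order I just used. In the calculation, the barrier in electronic energy above the reactant at its lowest located minimum in the gas phase, always with the saddle point and the minima on both sides as optimised at B3LYP-D3(BJ)/def2-SVP, comes to 19.9 kcal/mol at B3LYP-D3(BJ)/def2-SVP, 21.5 kcal/mol at B3LYP/6-31G(d) and 28.3 kcal/mol at ωB97X-D/def2-SVP.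

That leaves the two sides of the reaction as separate molecules: the ring on the left, the diene and sulfur dioxide on the right. How far apart do they lie? The calculation arrives at a reaction energy of 9.7 kcal/mol in electronic energy between the separate, relaxed molecules of the two sides at B3LYP-D3(BJ)/def2-SVP in the gas phase. Next comes a reaction energy of 5.3 kcal/mol in electronic energy between the separate, relaxed molecules of the two sides at B3LYP/6-31G(d)//B3LYP-D3(BJ)/def2-SVP in the gas phase. I close the list with a reaction energy of 13.3 kcal/mol in electronic energy between the separate, relaxed molecules of the two sides at ωB97X-D/def2-SVP//B3LYP-D3(BJ)/def2-SVP in the gas phase.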